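Take the reaction `C[O:2][C@H:4](C)[C@@:5](C)(N)[CH:6](C)C>>C[O:2][C@@:5](C)(N)[C@H:4](C)[CH:6](C)C`: which bonds have to be made and which have to be broken? C4-C6 and C5-O2 form, C5-C6 and C4-O2 break. Its class: steps of two public data sets, computed anew, in which bonds between the same elements form, break and change their order in the same pattern.

What is the starting molecule? It is an open chain of eight carbon atoms, counting every methyl group, with no ring and no formal charge, and it holds an ether oxygen and a primary amino group. The reacting carbons C4 and C5 are neighbours. C4 bears one hydrogen, one methyl group and the methoxy group, attached through O2. C5 bears no hydrogen: it has a methyl group, the amino group and the isopropyl group, attached through C6, and C6 itself carries one hydrogen and two methyl groups. Both C4 and C5 are drawn as stereocentres.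

What happens to the link between C4 and C5? You will find it in both structures: it neither forms nor breaks. The methoxy group and the isopropyl group trade places across it. And what stays put? The amino group and a methyl group remain on C5, the hydrogen and a methyl group remain on C4, and O2 keeps its methyl group, as C6 keeps its hydrogen and its two methyl groups.

How many atoms take part in the exchange? O2, C4, C5 and C6 are the reacting atoms, and at the saddle point they form a ring of four atoms. In the product, an isomer of the reactant, C5 now bears oxygen and nitrogen on the one carbon, and C4 now bears the isopropyl group.

Gas phase, electronic energies, barriers from the minimum at the reactant end of the path; the geometries come from B3LYP-D3(BJ)/def2-SVP. At B3LYP/def2-SVP this step's barrier is 82.8 kcal/mol, at B3LYP-D3(BJ)/def2-SVP 81.8 kcal/mol: a move by -1.0 kcal/mol. Of its class 85 steps are computed alike: for them that move has a median of -0.6 kcal/mol, and eight of ten lie between -1.2 kcal/mol and 0.0 kcal/mol: this step lies inside that span. A next step of this class computed alike: its barrier at B3LYP/def2-SVP plus the class's median, give or take 0.6 kcal/mol, is what to expect at B3LYP-D3(BJ)/def2-SVP: it held in eight of ten or more of these steps. On this step itself 82.8 kcal/mol with the median added gives 82.2 kcal/mol, 0.4 kcal/mol from the 81.8 kcal/mol at B3LYP-D3(BJ)/def2-SVP: within that allowance; with nothing added the two barriers lie 1.0 kcal/mol apart; this step is itself among the 85 steps counted.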